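In `CCS[C:1]([O:2][CH2:8][CH:5]=[CH2:3])=[S:9]>>CCS[C:1](=[O:2])[S:9][CH2:3][CH:5]=[CH2:8]`, C1 carries an ethylthio group, a double bond to S9 and a single bond to O2. O2 carries an allyl group by its methylene carbon C8, and the chain runs on through C5 to the terminal alkene carbon C3. As drawn, from left to right, this step is a concerted [3,3] rearrangement of an O-allylic thiono compound to the S-allylic thiolo compound. S9-C3 forms and O2-C8 breaks. C1-O2 rises to a double bond and S9-C1 drops to a single bond. In the chain, C5-C3 drops to a single bond and C8-C5 rises to a double bond. At the saddle point, S9, C1, O2, C8, C5 and C3 form a ring of six atoms, a boat. The product has C1 as a carbonyl carbon flanked by two sulfur atoms, and S9 now bears the allyl group by C3, with C8 as its new terminal alkene carbon. Barriers from the reactant at its lowest located minimum, in electronic energy, in the gas phase, on geometries optimised at B3LYP-D3(BJ)/def2-SVP. The barrier of this step: 25.9 kcal/mol at B3LYP-D3(BJ)/def2-SVP; 31.2 kcal/mol at ωB97M-V/def2-TZVP; the move, +5.3 kcal/mol. The class's own record, 201 steps computed alike: a median move of +5.1 kcal/mol, eight of ten from +4.1 kcal/mol to +5.8 kcal/mol: this step lies inside that span. For a next step computed alike expect the barrier at ωB97M-V/def2-TZVP within 1.0 kcal/mol of its barrier at B3LYP-D3(BJ)/def2-SVP plus the class's median: eight of ten or more of the counted steps lay inside. Taken as it is, this step's barrier at B3LYP-D3(BJ)/def2-SVP misses the one at ωB97M-V/def2-TZVP by 5.3 kcal/mol; with the median added it reads 31.0 kcal/mol and misses by 0.2 kcal/mol: within the allowance. None of the 201 steps counted is this step.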